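`N#C[C@@H]1[C@@H](Cl)[C@H:5]2[CH:4]=[CH:3][C@@H:2]1[C:1](=O)[O:6]2`

I read the drawing first. The reactant holds a six-membered carbon ring. C1 carries a carbonyl oxygen and is bonded to O6. C1 and O6 bridge that ring from C2 to C5. C2 sits next to the carbon with the cyano group. C5 sits next to the carbon with the chlorine. C3 and C4 share the double bond between C2 and C5. Here is the step: `N#C[C@@H]1[C@@H](Cl)[C@H:5]2[CH:4]=[CH:3][C@@H:2]1[C:1](=O)[O:6]2>>O=[C:1]=[O:6].N#C[C@@H]1[C@@H](Cl)[CH:5]=[CH:4][CH:3]=[CH:2]1`. The step drawn here, read from left to right, is a retro-Diels-Alder loss of carbon dioxide from the bicyclic adduct of a 2-pyrone and an alkene.

I go through the bonds. Two bonds break, C2-C1 and C5-O6. C2-C3 and C4-C5 each rise to a double bond. C3-C4 drops to a single bond. O6-C1 rises to a double bond, and carbon dioxide leaves.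

What should happen, judging from these structures alone? The forecaster reasoned that the path would run in one stage, through a single transition state. It argued that breaking only one bond would give an open-shell or zwitterionic species of far higher energy than the concerted saddle. The forecaster expected C5-O6 to stretch ahead of C2-C1. It reasoned that the carbon-oxygen bond would be the weaker link. It thought that positive character on C5 would be allylic to the C3-C4 double bond, and it reasoned that the adjacent carbonyl would help the departing oxygen. The forecaster argued that the cyano group near C2 would discourage positive character there. The forecaster judged that the transition state would be central, because both bonds would have to lengthen before the new diene and the straight leaving molecule could develop. Last, the forecaster guessed a figure for the barrier.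

Now I walk the path. Energies are given in electronic energy at B3LYP-D3(BJ)/def2-SVP in the gas phase and a barrier is counted from the minimum at the reactant end of the path, unless something else is named. Charges are IAO charges and bond orders are Wiberg bond orders in the IAO basis.

I watch C2-C1 and C5-O6. The point at 3% of the stretch of the path in which the bonds change has an electronic energy at B3LYP-D3(BJ)/def2-SVP in the gas phase of 9.5 kcal/mol above the minimum at the reactant end of the path, with 1.53 Å for C2-C1 (bond order 0.92), 1.63 Å for C5-O6 (0.81).

Where does the transition state lie? 51% of the stretch of the path in which the bonds change lies before the transition state. The blind forecast that the transition state would be central holds: at the transition state the two breaking bonds stand, on average, at 53% of their change in bond order; under 40% counts as early and over 60% as late, so it is central; the per cent of the stretch measures something else, the place on the way.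

Do the two breaking bonds change together, or one after the other? The blind forecast that C5-O6 would change before C2-C1 along the path holds: along the path C2-C1 lags behind C5-O6. C5-O6 is half changed at 39% of the stretch of the path in which the bonds change, and C2-C1 is half changed at 60% of that stretch.

How many stages does the path have? The blind forecast that the path would run in one stage holds: along the path the bonds change in one stage.

I stay with C2-C1 and C5-O6. The point at 50% of the stretch of the path in which the bonds change has an electronic energy at B3LYP-D3(BJ)/def2-SVP in the gas phase of 32.4 kcal/mol above the minimum at the reactant end of the path, with 1.76 Å for C2-C1 (bond order 0.62), 2.17 Å for C5-O6 (0.29).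

At 50% of that stretch the path is not yet at its end: the energy there lies 42.2 kcal/mol above the minimum at the product end of the path. Then comes a reaction energy that comes to -9.8 kcal/mol in electronic energy between the minima at the two ends of the path at B3LYP-D3(BJ)/def2-SVP in the gas phase.

How high is the climb? The calculation gives a barrier that comes to 39.8 kcal/mol in electronic energy above the minimum at the reactant end of the path at ωB97M-V/def2-TZVP//B3LYP-D3(BJ)/def2-SVP in the gas phase. Beside it stands a barrier that comes to 32.5 kcal/mol in electronic energy above the minimum at the reactant end of the path at B3LYP-D3(BJ)/def2-SVP in the gas phase. The blind forecast of 31.0 kcal/mol for the barrier in electronic energy above the minimum at the reactant end of the path at B3LYP-D3(BJ)/def2-SVP in the gas phase was 1.5 kcal/mol too low, which counts as a hit.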